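`C=C/[CH:8]=[N+:6](/C)[CH2-:7].CO[CH:3]=[CH2:9]`

The ring of reacting atoms at the saddle point has five members, C8, N6, C7, C3 and C9, and the reaction as drawn brings them in from two molecules: `C=C/[CH:8]=[N+:6](/C)[CH2-:7].CO[CH:3]=[CH2:9]>>C=C[C@@H:8]1[N:6](C)[CH2:7][C@@H:3](OC)[CH2:9]1`.

As drawn, from left to right, this step is a 1,3-dipolar cycloaddition of an azomethine ylide to an alkene.

What changes in that ring? C8 and C7 are the ends of the ylide, with N6 between them and a methyl group on N6, and C8 also carries a vinyl group. C3 and C9 are the alkene carbons, and C3 bears the methoxy group. Two bonds form, C8-C9 and C7-C3. C8-N6 drops to a single bond, and C9-C3 drops to a single bond. The positive charge drawn on N6 and the negative charge drawn on C7 are gone from the product. The saddle point of this step is endo, with methoxy as the reference group.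

Where were these structures found, and how high is the saddle point? The saddle point and the minima on both sides were optimised at B3LYP-D3(BJ)/def2-SVP, and each other level here is a single point on those geometries. The level here is B3LYP-D3(BJ)/def2-SVP in the gas phase and the kind of energy electronic energy, save where another is named; a barrier is measured from the separated molecules. The calculation finds a 3.0 kcal/mol barrier above the separated molecules, in electronic energy at B3LYP-D3(BJ)/def2-SVP in the gas phase. For the step as a whole there is a reaction energy of -56.3 kcal/mol between the separate, relaxed molecules of the two sides, in electronic energy at B3LYP-D3(BJ)/def2-SVP in the gas phase.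

What do the single points at PBE0-D3(BJ)/def2-SVP give? Going from B3LYP-D3(BJ)/def2-SVP to PBE0-D3(BJ)/def2-SVP//B3LYP-D3(BJ)/def2-SVP, in electronic energy in the gas phase, lowers the barrier, counted from the separated molecules, by 1.2 kcal/mol. The closed ring comes with a reaction energy of -65.9 kcal/mol between the separate, relaxed molecules of the two sides, in electronic energy at PBE0-D3(BJ)/def2-SVP//B3LYP-D3(BJ)/def2-SVP in the gas phase. The saddle point carries a 1.8 kcal/mol barrier above the separated molecules, in electronic energy at PBE0-D3(BJ)/def2-SVP//B3LYP-D3(BJ)/def2-SVP in the gas phase, and a second count comes to a 6.1 kcal/mol barrier above the complex of the two partners, in electronic energy at PBE0-D3(BJ)/def2-SVP//B3LYP-D3(BJ)/def2-SVP in the gas phase. One caution: in a basis of this size each partner borrows the other's basis functions once the two are close, which lowers the complex and the transition state by a few kcal/mol against the separated molecules (basis-set superposition).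

One question remains: what does ωB97X-D/6-311+G(d,p) give, a level that differs in functional and basis set alike? The saddle point now has a 5.8 kcal/mol barrier above the separated molecules, in electronic energy at ωB97X-D/6-311+G(d,p)//B3LYP-D3(BJ)/def2-SVP in the gas phase. The two sides of the step stand apart by a reaction energy of -64.5 kcal/mol between the separate, relaxed molecules of the two sides, in electronic energy at ωB97X-D/6-311+G(d,p)//B3LYP-D3(BJ)/def2-SVP in the gas phase. Going from B3LYP-D3(BJ)/def2-SVP to ωB97X-D/6-311+G(d,p)//B3LYP-D3(BJ)/def2-SVP, in electronic energy in the gas phase, raises the barrier, counted from the separated molecules, by 2.8 kcal/mol.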